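In `[CH2:1]=[NH+:5][CH2-:7].OC[C:2]#[CH:8]>>OC[C:2]1=[CH:8][CH2:1][NH:5][CH2:7]1`, C1-C8 and C7-C2 form in the same step, C1-N5 drops to a single bond and C8-C2 drops to a double bond; as drawn, no bond is lost outright. One molecule is a chain of three heavy atoms: C1 is a methylene carbon joined by a double bond to N5, N5 carries one hydrogen and a positive formal charge, and a single bond joins N5 to C7, a methylene carbon with a negative formal charge. The other molecule is a terminal alkyne, whose triple bond lies between C2 and C8. C8 is the terminal carbon and bears one hydrogen, while C2 bears the hydroxymethyl group. What is new in the product is an uncharged five-membered ring of four carbons and one nitrogen, in which the nitrogen is a secondary amine nitrogen and both methylene ends of the chain are now ring carbons bonded to a carbon of the new alkene unit.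

For this reaction's class there is a card (the numbers of one class's reactions, counted together), made from 39 reactions that we computed ourselves; as drawn, each is a 1,3-dipolar cycloaddition of an azomethine ylide to an alkyne; these reactions all pair an azomethine ylide with a terminal alkyne; of each the card counts the path that bonds the substituted carbon of the alkyne to an unsubstituted carbon end of the dipole; their size: 7 to 11 non-hydrogen atoms in all. Electronic energies throughout, at ωB97M-V/def2-TZVP//B3LYP-D3(BJ)/def2-SVP in the gas phase; barriers are measured from the separated molecules. Half of the card's barriers lie under -0.1 kcal/mol, half over it; the middle eight tenths reach from -2.4 kcal/mol to 1.9 kcal/mol. Estimating each member by the median of all the others gives a mean absolute error of 1.7 kcal/mol, and 69% of the members come out within two kcal/mol. Made without this reaction, the estimate is -0.1 kcal/mol. The barrier that the calculation finds for this reaction is -0.9 kcal/mol. Counted from the separated molecules this barrier is negative: the two first bind to a complex, and the saddle point still lies below where they started. Among the card's barriers this one lies inside the span that holds eight of ten. At 0.8 kcal/mol too high, the estimate's miss is smaller than the card's mean error of 1.7 kcal/mol. The two forming bonds go by length on the card: the shorter of each reaction with the shorter ones, the longer with the longer; at the saddle point, in eight of ten of the card's reactions the shorter forming bond (C1-C8 here) measures between 2.39 Å and 2.53 Å; the card's estimate is 2.51 Å, the calculated length 2.52 Å; in eight of ten of the card's reactions the longer forming bond (C7-C2 here) measures between 2.51 Å and 2.66 Å; the card's estimate is 2.55 Å, the calculated length 2.54 Å.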